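What is each molecule in this step, and which bonds change between the two sides?

Start with what sits on the reacting atoms in `O=[C:7]=[CH:5]Cl.COC(=O)OC[CH:9]=[O:3]>>COC(=O)OC[C@H:9]1[C@H:5](Cl)[C:7](=O)[O:3]1`: C5 bears a chlorine and one hydrogen, C7 bears an unlabelled oxygen, and C9 bears one hydrogen and a methylene group, whose oxygen leads on to a methyl carbonate group. As drawn, from left to right, this step is a [2+2] cycloaddition of a ketene with a carbonyl compound to a beta-lactone.

The left side holds two molecules. One is chloroketene, in which C7 stands between C5 and its oxygen and is doubly bonded to each. The other is an aldehyde with a double bond between C9 and O3. The right side holds one molecule, the beta-lactone. Two bonds form, C5-C9 and C7-O3, and none breaks. C5-C7 drops to a single bond, and C9-O3 drops to a single bond. The product contains a four-membered ring, in which C5 is joined to C7 and C9, and O3 is joined to C7 and C9. C5 and C9 each carry four different groups in the product, and the drawing gives each a defined configuration.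

A reaction energy is the difference between the separate, relaxed molecules of the two sides; electronic energies in the gas phase are used throughout; the geometries come from B3LYP-D3(BJ)/def2-SVP and stay the same at both levels. From B3LYP/def2-SVP to B3LYP-D3(BJ)/def2-SVP this step's reaction energy goes from -34.0 kcal/mol to -39.3 kcal/mol; that is a shift of -5.3 kcal/mol. For this class (383 counted steps), the median shift is -5.6 kcal/mol, with eight of ten between -7.2 kcal/mol and -4.3 kcal/mol; among those counted, this step lies inside that span. For a further step of this class, the reaction energy at B3LYP-D3(BJ)/def2-SVP is estimated as the one at B3LYP/def2-SVP less 5.6 kcal/mol, allowing 1.6 kcal/mol, that span's farthest reach from its median; such a margin covers the move from one level to the other and says nothing of the error left at the second. For this step the rule yields -34.0 kcal/mol less 5.6 kcal/mol, that is -39.6 kcal/mol, where B3LYP-D3(BJ)/def2-SVP gives -39.3 kcal/mol, 0.3 kcal/mol away, inside the margin.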